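The reaction as drawn, `N#CC/[C:7]([CH2:2]C#N)=[O+:5]/[O-:8]>>N#CC/[C:7](=[CH:2]\C#N)[O:5][OH:8]`, has a cyano group on C2, the methylene carbon that carries H2, and a cyanomethyl group on C7, the carbon next to it.

The step drawn here, read from left to right, is a 1,4-shift of a hydrogen from the syn alkyl group of a carbonyl oxide to its end oxygen.

The reactant is a carbonyl oxide with a formal positive charge on O5, which is double-bonded to C7, and a formal negative charge on its end oxygen O8. The product is an alkenyl hydroperoxide drawn without formal charges, in which O5 and O8 make up a chain on C7 that ends in H2. H2 passes from C2 to O8: the H2-O8 bond is new on the product side, and the H2-C2 bond is gone. C2-C7 rises to a double bond, and C7-O5 drops to a single bond.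

Each reaction energy is taken between the reactant and the product, each at its lowest located minimum; both levels are run on one set of geometries, from B3LYP-D3(BJ)/def2-SVP; the comparison is of electronic energies in the gas phase. For this step the calculation gives a reaction energy of -30.9 kcal/mol at M06-2X/def2-TZVP and of -29.0 kcal/mol at ωB97M-V/def2-TZVP; the shift is +1.9 kcal/mol. In this class, with 62 steps counted, the median shift is +1.7 kcal/mol, with eight of ten between +1.3 kcal/mol and +2.2 kcal/mol; this step, one of those counted, lies inside that span. As to a further step of the class, its reaction energy at M06-2X/def2-TZVP plus 1.7 kcal/mol stands for the one at ωB97M-V/def2-TZVP; the margin is 0.5 kcal/mol, as far as that span reaches from the median; that margin is on the change of level alone. Applied to this step, the rule turns -30.9 kcal/mol into -29.2 kcal/mol (plus 1.7 kcal/mol); at ωB97M-V/def2-TZVP the calculation gives -29.0 kcal/mol, 0.2 kcal/mol away, inside the margin.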